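On seeing `c1c(cccc1)-c1cc2c(nc(nc2N[C@H]([C@]([O-:2])(OC)[NH2+:5]CCC)CC(=O)N)C)s1.[c:7]1(=[O:9])[nH:3]cccc1>>c1c(cccc1)-c1sc2nc(C)nc(N[C@H]([C@]([NH:5]CCC)([OH:2])OC)CC(=O)N)c2c1.[n:3]1[c:7]([OH:9])cccc1`, the forecaster reasoned that separated charges on atoms bonded to the same carbon would make the substrate very high in energy. As drawn, the step is a proton relay by way of 2-pyridone which converts a zwitterionic tetrahedral adduct into the neutral one.

In the substrate, one tetrahedral carbon bears a methoxy group, O2 with a formal negative charge, and N5, which has a propyl group, H5 and a formal positive charge. The pyridone carries H3 on N3 and has O9 doubly bonded to C7. As drawn, O2-H3 and H5-O9 form, while N5-H5 and N3-H3 break. In the products, O2 bears the former H3 and N5 is neutral, and the second product is the hydroxypyridine, with the former H5 on O9 and no hydrogen on N3.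

The forecaster expected O2 to be extremely basic and N5 strongly acidic, so the step should run strongly downhill. The forecaster argued that such a drive should keep the barrier down and place the transition state close to the reactants. The two transfers should be concerted but asynchronous. It pictured O2 pulling H3 from N3 first, and it reasoned that the charge gathering on the pyridone would make O9 basic enough to take H5 from N5. The remaining cost was thought to lie mostly in stretching N5-H5. At the saddle point H5 should stay nearer to N5, with N5-H5 stretched and H5-O9 long.

The energies and structures were produced by a neural network potential, OrbMol v2. Values are gas-phase electronic energy, counted from the minimum on the reactant side, where nothing else is named; at the start of the path the molecules form a single complex. How high is the saddle point, and how do the two sides compare? The step as drawn carries a 0.0 kcal/mol reaction energy, between the minima at either end, where the products lie together as one complex. At this level, and between these minima, the guess that the step would run strongly downhill did not hold. For the forward direction the computation finds a barrier of 5.8 kcal/mol; the blind forecast of 3.0 kcal/mol for the barrier turned out 2.8 kcal/mol too low. The path started from one starting conformer.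

Where does each proton stand at the transition state? Take H3. The reactant has N3-H3 of length 1.05 Å at the reactant end of the path. The computed saddle point has an N3-H3 separation of 1.40 Å in the transition structure and an O2-H3 distance of 1.11 Å in the transition state. GFN2-xTB provided the bond orders, of Wiberg's kind. The same structure shows a bond order of 0.31 for N3-H3 at the saddle point and a bond order of 0.55 for O2-H3. On the pyridone it shows a bond order of 1.37 for O9-C7. The product has an O2-H3 length of 0.99 Å in the path's last minimum.

Now H5. At the transition state this proton shows a bond order of 0.69 for N5-H5 at the transition state and a bond order of 0.19 for H5-O9. The reactant has N5-H5 at 1.04 Å at the path's reactant end. The computed saddle point has N5-H5 measuring 1.10 Å in the transition state; the forecast of 1.15 Å for N5-H5 ended up 0.05 Å too long. On the oxygen side, the product has H5-O9 at 1.00 Å at the product end of the path. The saddle point, for its part, has H5-O9 measuring 1.50 Å at the saddle; the forecast of 1.42 Å for H5-O9 turned out 0.08 Å too short. The potential mimics ωB97M-V/def2-TZVPD. The energy of the saddle point was lowered by three tenths of a kcal/mol, a shift fitted to DFT on similar steps.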